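In the reactant `C=[C:2]=[C:9](C)[CH2:8][C:3](C)=O`, C2 is the middle carbon of an allene. On one side it carries a terminal methylene end, on the other it is doubly bonded to C9. C9 bears a methyl group and the methylene carbon C8. C8 in turn is joined to C3, the carbonyl carbon of an acetyl group.

Which bonds must change to reach the product `C=[C:2]([C:3](C)=O)[C:9](C)=[CH2:8]`? C3-C2 forms and C3-C8 breaks, so the acetyl group moves from one end of the chain C8, C9, C2 to the other. C9-C8 rises to a double bond. C2-C9 drops to a single bond. At the transition state the reacting atoms C2, C3, C8 and C9 form a ring of four atoms.

What would one expect from the structures alone? The forecaster pictured the acetyl carbon bridging the three-carbon chain, partly attached to both ends. The forecaster reasoned that a migrating carbon could not keep good overlap with both ends at once, so the barrier should be costly. It thought that the carbonyl group would relieve this only in part. The forecaster argued that the product would be the more stable side, which should pull the barrier down somewhat. The old bond was expected to stretch before the new one counted for much. The forecaster judged that the transition state would therefore lie about midway. With no intermediate in view, a path in a single stage was expected.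

Two conventions come before the numbers. For the energies, unless something else is named, an energy here is an electronic energy at B3LYP-D3(BJ)/def2-SVP in the gas phase, and a barrier is counted from the minimum at the reactant end of the path. For the bonds, by bond order is meant the Wiberg bond order in the IAO basis.

Where does the top of the path lie, and how is C3 attached there? In the calculation, 40% into the stretch of the path in which the bonds change, the electronic energy at B3LYP-D3(BJ)/def2-SVP in the gas phase stands at 59.0 kcal/mol above the minimum at the reactant end of the path; C3-C2 is 2.00 Å long (bond order 0.41), C3-C8 is 2.03 Å long (0.44).

How high is that top when stated as a barrier? The path itself has a barrier in electronic energy above the minimum at the reactant end of the path at B3LYP-D3(BJ)/def2-SVP in the gas phase that comes to 59.0 kcal/mol. A single-point energy on the same geometries yields a barrier in electronic energy above the minimum at the reactant end of the path at ωB97M-V/def2-TZVP//B3LYP-D3(BJ)/def2-SVP in the gas phase that comes to 61.8 kcal/mol. The blind forecast of 40.0 kcal/mol for the barrier in electronic energy above the minimum at the reactant end of the path at B3LYP-D3(BJ)/def2-SVP in the gas phase came out 19.0 kcal/mol too low.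

How does the position of the saddle point compare with the progress of the bonds? On that question, the blind forecast that the transition state would be central holds: judged by how far the bond changes have come, the transition state is central.

Which of the two bonds to C3 changes at which place? For the breaking bond, C3-C8 is half changed at 38% of the stretch of the path in which the bonds change. For the forming bond, C3-C2 is half changed at 46% of that stretch. As to the sequence, the blind forecast that C3-C8 would change before C3-C2 along the path has the numbers leaning its way: they put C3-C8 ahead, though not by enough on every measure for a firm call.

What remains to look at beyond the top is how C3 stands between its old and its new partner on the way to the product. The computed path shows that 74% into the stretch of the path in which the bonds change, the electronic energy at B3LYP-D3(BJ)/def2-SVP in the gas phase stands at 28.4 kcal/mol above the minimum at the reactant end of the path; C3-C2 is 1.65 Å long (bond order 0.84), C3-C8 is 2.40 Å long (0.10).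

Does anything interrupt the path between the two ends? Regarding its shape, the blind forecast that the path would run in one stage holds: the path has a single stage.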